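`F[C+:5]([CH:9]=[CH2:1])[C:3](c1ccccc1)=[CH2:6]`

Fluorine sits directly on the cationic carbon C5 in `F[C+:5]([CH:9]=[CH2:1])[C:3](c1ccccc1)=[CH2:6]`. C5 has two carbon neighbours. One is C9, the inner carbon of a vinyl group whose methylene end is C1. The other is C3, which carries a phenyl group and a second methylene end, C6.

What changes between the two ends of the step? It is drawn as `F[C+:5]([CH:9]=[CH2:1])[C:3](c1ccccc1)=[CH2:6]>>F[C:5]1=[C:3](c2ccccc2)[CH2:6][CH2:1][CH+:9]1`. The two methylene ends meet, and C1-C6 forms. C1-C9 drops to a single bond, and C3-C6 drops to a single bond as well, while C3-C5 rises to a double bond. The formal charge stands on C5 on the left of the arrow and on C9 on the right. The new ring of the product has five members.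

The step drawn here, read from left to right, is a 4 pi electrocyclic ring closure of a pentadienyl cation.

How high is the saddle point between these two structures? What follows is electronic energy at ωB97M-V/def2-TZVP on geometries from B3LYP-D3(BJ)/def2-SVP in the gas phase wherever nothing else is named, with each barrier counted from the reactant at its lowest located minimum. The closure costs a barrier in electronic energy above the reactant at its lowest located minimum at ωB97M-V/def2-TZVP//B3LYP-D3(BJ)/def2-SVP in the gas phase that comes to 10.1 kcal/mol.

Does that number change when the geometries stay as they are and the level of theory alone is varied? With the saddle point and the minima on both sides kept as optimised at B3LYP-D3(BJ)/def2-SVP, the barrier in electronic energy above the reactant at its lowest located minimum in the gas phase comes to 9.7 kcal/mol at B3LYP-D3(BJ)/def2-SVP, 11.2 kcal/mol at M06-2X/6-311+G(d,p), 10.6 kcal/mol at ωB97X-D/def2-TZVP and 10.1 kcal/mol at ωB97M-V/def2-TZVP.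

How do two of these levels compare with the one that supplied the geometries? Taking the first of them, set against B3LYP-D3(BJ)/def2-SVP, M06-2X/6-311+G(d,p)//B3LYP-D3(BJ)/def2-SVP raises the barrier, counted from the reactant at its lowest located minimum, by 1.5 kcal/mol, both in electronic energy in the gas phase. Next in line, set against B3LYP-D3(BJ)/def2-SVP, ωB97X-D/def2-TZVP//B3LYP-D3(BJ)/def2-SVP moves the barrier, counted from the reactant at its lowest located minimum, by 0.9 kcal/mol, which counts as about the same, both in electronic energy in the gas phase.

What happens to the barrier when a continuum medium surrounds the cation? Two solvents, each in two continuum models, answer this question. Going from the gas phase to a conductor-like polarizable continuum model of acetonitrile at B3LYP-D3(BJ)/def2-SVP, in electronic energy, lowers the barrier, counted from the reactant at its lowest located minimum, by 1.5 kcal/mol. In the same solvent, going from the gas phase to the SMD (solvation model based on density) continuum model of acetonitrile at B3LYP-D3(BJ)/def2-SVP, in electronic energy, lowers the barrier, counted from the reactant at its lowest located minimum, by 2.3 kcal/mol. For the other solvent, going from the gas phase to a conductor-like polarizable continuum model of toluene at B3LYP-D3(BJ)/def2-SVP, in electronic energy, moves the barrier, counted from the reactant at its lowest located minimum, by 0.7 kcal/mol, which counts as about the same. Its second model completes the set: going from the gas phase to the SMD (solvation model based on density) continuum model of toluene at B3LYP-D3(BJ)/def2-SVP, in electronic energy, lowers the barrier, counted from the reactant at its lowest located minimum, by 1.3 kcal/mol.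

Where does the step lead, once the ring has closed and the charge stands on C9?

The step shows a reaction energy in electronic energy between the minima at the two ends of the path at B3LYP-D3(BJ)/def2-SVP in the gas phase that comes to -34.3 kcal/mol.

The closure has a reaction energy in electronic energy between the minima at the two ends of the path at ωB97M-V/def2-TZVP//B3LYP-D3(BJ)/def2-SVP in the gas phase that comes to -33.4 kcal/mol.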